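Which bonds have to break in `N#Cc1ccc([C@@H:8]2[CH:2]=[CH:6][CH2:1][S@:3](=O)[O:9]2)cc1>>N#Cc1ccc(/[CH:8]=[CH:2]\[CH:6]=[CH2:1])cc1.O=[S:3]=[O:9]`? You need C1-S3 and C8-O9, two bonds, both in the ring on the left.

The step drawn here, read from left to right, is a retro-hetero-Diels-Alder loss of sulfur dioxide from a sultine to a diene.

Start with the left side. What is the sultine `N#Cc1ccc([C@@H:8]2[CH:2]=[CH:6][CH2:1][S@:3](=O)[O:9]2)cc1`? It is a six-membered ring of four carbons, one sulfur and one oxygen. Read the ring by its labels: O9 is bonded to C8, C8 to C2, C2 to C6 by a double bond, C6 to C1, C1 to S3, and S3 to O9. What sits on these atoms? C8 carries one hydrogen and a benzene ring, and that benzene ring has a cyano group para to C8. C2 and C6 carry one hydrogen each, and C1 carries two. S3 carries a second oxygen, doubly bonded, outside the ring, and in the drawing both C8 and S3 are stereocentres.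

Now the right side, where you find two molecules. The sulfur dioxide `O=[S:3]=[O:9]` holds S3, O9 and the oxygen that stood outside the ring. The diene `[CH2:1]=[CH:6]/[CH:2]=[CH:8]\c1ccc(C#N)cc1` is a chain running C8, C2, C6, C1, and C1 is a methylene end. Which bonds are new there? Between atoms that were apart, none: the new bonds lie between atoms already joined. C1-C6 rises to a double bond, C2-C8 rises to a double bond, and O9-S3 rises to a double bond, while C6-C2 drops to a single bond. Across C2-C8 the drawing puts the benzene ring and C6 cis to each other.

Electronic energies in the gas phase are used throughout; a reaction energy is the difference between the separate, relaxed molecules of the two sides; the geometries come from B3LYP-D3(BJ)/def2-SVP and stay the same at both levels.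

This step's reaction energy reads 5.1 kcal/mol at B3LYP/def2-SVP and 12.9 kcal/mol at B3LYP-D3(BJ)/def2-SVP: a shift of +7.8 kcal/mol.

Over 326 counted steps of this class, shifts run from +6.0 kcal/mol to +8.9 kcal/mol in eight cases of ten, with a median of +7.7 kcal/mol; this step is among those counted and lies inside that span.

Given a further step of the class, the estimate of the reaction energy at B3LYP-D3(BJ)/def2-SVP is the value at B3LYP/def2-SVP plus 7.7 kcal/mol, allowing 1.7 kcal/mol, that span's farthest reach from its median; that margin is on the change of level alone.

This step by the rule: 5.1 kcal/mol plus 7.7 kcal/mol comes to 12.8 kcal/mol, against 12.9 kcal/mol at B3LYP-D3(BJ)/def2-SVP; the difference, 0.1 kcal/mol, is inside the margin. A basis as small as def2-SVP describes oxidised sulfur poorly. On the same geometries the more reliable ωB97M-V/def2-TZVP gives this step a reaction energy of +7.5 kcal/mol.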